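`COC[N:4]=[N+:2]=[N-:3].Clc1cccc([C:1]#[N:5])c1`

N4-C1 and N3-N5 are the two bonds we have to make, and the drawing asks us to break none. Let us put the whole step on the board: `COC[N:4]=[N+:2]=[N-:3].Clc1cccc([C:1]#[N:5])c1>>COC[n:4]1[n:2][n:3][n:5][c:1]1-c1cccc(Cl)c1`. The step drawn here, read from left to right, is a 1,3-dipolar cycloaddition of an organic azide to a cyano group.

We take the azide, `COC[N:4]=[N+:2]=[N-:3]`, and read along its chain of nitrogens. The methylene carbon holds N4, N4 is joined to N2, and N2 is joined to N3. N2 carries the formal positive charge and N3 the formal negative one. So N4 and N3 are the two ends of the chain. The other molecule, `[N:5]#[C:1]c1cccc(Cl)c1`, has a benzene ring with a chlorine on it, and the cyano group stands meta to that chlorine. C1 is the ring-bound carbon of the cyano group and N5 is its nitrogen, with a triple bond between them. N4 has to reach C1, and N3 has to reach N5. So the chain of three nitrogens and the two atoms of the cyano group close a ring.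

Our target is `COC[n:4]1[n:2][n:3][n:5][c:1]1-c1cccc(Cl)c1`, which holds a ring of five atoms. Walking round that ring we pass N4, N2, N3, N5 and C1, with the methoxymethyl group on N4 and the chlorophenyl group on C1. The drawing has N4-N2 and N2-N3 as double bonds on the left and C1-N5 as a triple bond, and these atoms stay joined in the ring on the right.

Now we want numbers on the board, and a convention for them. Unless the sentence names something else, read every energy as electronic energy at B3LYP-D3(BJ)/def2-SVP in the gas phase and every barrier as measured from the complex of the two partners. As for the bonds, bond orders are Wiberg bond orders in the IAO basis.

We look at two pairs of atoms, N4 with C1 and N3 with N5. Once 3% of the stretch of the path in which the bonds change lies behind, the electronic energy at B3LYP-D3(BJ)/def2-SVP in the gas phase has come to 14.8 kcal/mol above the complex of the two partners; N4-C1 measures 2.35 Å (bond order 0.09), N3-N5 measures 2.48 Å (0.06).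

Where does the transition state lie? The transition state is reached at 42% of the stretch of the path in which the bonds change.

How high is the barrier there? The calculation gives a barrier of 26.0 kcal/mol in electronic energy above the complex of the two partners at B3LYP-D3(BJ)/def2-SVP in the gas phase. Beside it we write a barrier of 28.9 kcal/mol in electronic energy above the complex of the two partners at ωB97M-V/def2-TZVP//B3LYP-D3(BJ)/def2-SVP in the gas phase.

How far have the forming bonds come at that saddle point, and does that make it early or late? Early or late is judged here by the bond orders: on average the two forming bonds have come 31% of their way at the transition state (early under 40%, late over 60%), which makes it early; the place on the way, in per cent of the stretch, is a second measure.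

We also note the shape of the profile on the board. The path runs in one stage.

We walk on along the path, and our eyes go back to N4-C1 and N3-N5. Once 74% of the stretch of the path in which the bonds change lies behind, the electronic energy at B3LYP-D3(BJ)/def2-SVP in the gas phase has come to 7.9 kcal/mol above the complex of the two partners; N4-C1 measures 1.54 Å (bond order 0.93), N3-N5 measures 1.78 Å (0.83).

From the point at 74% of that stretch the energy has 30.7 kcal/mol yet to fall to the minimum at the product end of the path. The calculation finds a reaction energy of -22.8 kcal/mol in electronic energy between the minima at the two ends of the path at B3LYP-D3(BJ)/def2-SVP in the gas phase.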